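A: On seeing the structures, the forecaster thought of a chain that must fold up on itself. The reactant `C[C:6](C)=[CH:3][N:7]=[C:2]=O` runs from C6, which carries the two methyl groups, through C3 and N7 to C2, which bears the oxygen.

B: And the product?

A: The product `C[C:6]1(C)[N:7]2[C:2](=O)[CH:3]21` has two three-membered rings that share the C3-N7 edge. In one ring C3-C2 forms. In the other ring C6-N7 forms. The reacting atoms make a ring of four atoms at the saddle point.

B: What did the forecaster make of the energy cost?

A: The forecaster reasoned that the conjugation of the chain would be given up entirely while two small rings had to be built at once. It reasoned that a carbonyl group inside a three-membered ring and a bridgehead nitrogen should add to the cost. The forecaster thought the two methyl groups on C6 could steady some positive character there, and it expected that help to fall short of the price. A very high barrier was therefore expected.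

B: And the place of the saddle point along the way?

A: The forecaster argued that a product so costly should pull the transition state toward itself. It expected a late one, with both new bonds already fairly short.

B: Both equally short?

A: The forecaster pictured C3 attacking C2 while nitrogen would close onto C6. It held that the carbonyl carbon should be the keener partner, so that the carbon-carbon contact would be somewhat shorter than the carbon-nitrogen one.

B: Then the geometry of the calculation. What separates the atoms at the top?

A: The calculation gives lengths of 1.53 Å for C3-C2 and 2.14 Å for C6-N7 at the transition state. For scale, the finished ring has C3-C2 measuring 1.46 Å at the product end of the path and C6-N7 measuring 1.49 Å.

B: Lengths are one gauge. How do the bond orders look?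

A: A word on terms: by bond order is meant the Wiberg bond order in the IAO basis, by charge the IAO charge, at B3LYP-D3(BJ)/def2-SVP. The calculation finds that C3-C2 has made 82% of its change in bond order at the transition state, while C6-N7 has made 37% of its change in bond order.

B: And the pair as a whole?

A: By the calculation, the two forming bonds have made 60% of their change in bond order on average. It also gives a synchronicity of 0.63 at the transition state, and along the path the bonds change in one stage.

B: Does C6 take on charge, as the methyl groups were meant to support?

A: The calculation puts a charge of 0.02 e on C6 at the reactant end of the path and a charge of 0.23 e on C6 at the transition state.

B: Now the height. Under which convention?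

A: For the energies, what follows is electronic energy at ωB97M-V/def2-TZVP on geometries from B3LYP-D3(BJ)/def2-SVP in the gas phase wherever nothing else is named, with each barrier counted from the minimum at the reactant end of the path. The calculation yields a barrier of 65.7 kcal/mol in electronic energy above the minimum at the reactant end of the path at ωB97M-V/def2-TZVP//B3LYP-D3(BJ)/def2-SVP in the gas phase.

B: And the far side?

A: The calculation gives a reaction energy of 43.2 kcal/mol in electronic energy between the minima at the two ends of the path at ωB97M-V/def2-TZVP//B3LYP-D3(BJ)/def2-SVP in the gas phase.

B: Take the guesses one at a time, then. The height?

A: On the height, the blind forecast of 55.0 kcal/mol for the barrier in electronic energy above the minimum at the reactant end of the path at ωB97M-V/def2-TZVP//B3LYP-D3(BJ)/def2-SVP in the gas phase came out 10.7 kcal/mol too low.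

B: The place of the saddle point?

A: On that, the blind forecast that the transition state would be late does not hold: this is a central transition state.

B: The carbon-carbon contact?

A: There the blind forecast of 1.95 Å for C3-C2 at the transition state came out 0.42 Å too long.

B: And the carbon-nitrogen one?

A: Here the forecast of 2.05 Å for C6-N7 came out 0.09 Å too short, which counts as a hit.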